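`C/[N:9]=[C:8](\O)[C:4](O)=[N+:3]=[CH-:5]`

A: One bond has to be made, N9-C5, and no bond between the labelled atoms has to be broken. The starting material is `C/[N:9]=[C:8](\O)[C:4](O)=[N+:3]=[CH-:5]`. C5 is the terminal carbon with the formal negative charge, N3 beside it has the formal positive charge, and N9 is the imine nitrogen that bears the methyl group.

B: What links the two ends?

A: The chain C5, N3, C4, C8, N9. C4 and C8 each bear a hydroxyl group. When N9-C5 forms, the chain closes to `C[n:9]1[cH:5][n:3][c:4](O)[c:8]1O`, and the formal charges are gone in that drawing.

B: And at the saddle point?

A: There the reacting atoms form a ring of five atoms.

B: Which geometries stand under the energies?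

A: The saddle point and the minima on both sides were optimised at B3LYP-D3(BJ)/def2-SVP. Every other level is a single point on those structures.

B: Then state the convention before any energy.

A: Gladly: unless something else is named, an energy here is an electronic energy at B3LYP-D3(BJ)/def2-SVP in the gas phase, and a barrier is counted from the minimum at the reactant end of the path.

B: How high is the climb to ring closure, and how much is released?

A: The calculation gives a 3.5 kcal/mol barrier in electronic energy above the minimum at the reactant end of the path at B3LYP-D3(BJ)/def2-SVP in the gas phase. For the whole step it gives a reaction energy of -54.3 kcal/mol in electronic energy between the minima at the two ends of the path at B3LYP-D3(BJ)/def2-SVP in the gas phase.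

B: Keep functional and basis set and leave out the dispersion term. What comes out?

A: The calculation gives a 4.3 kcal/mol barrier in electronic energy above the minimum at the reactant end of the path at B3LYP/def2-SVP//B3LYP-D3(BJ)/def2-SVP in the gas phase. As for the change, going from B3LYP-D3(BJ)/def2-SVP to B3LYP/def2-SVP//B3LYP-D3(BJ)/def2-SVP, in electronic energy in the gas phase, moves the barrier, counted from the minimum at the reactant end of the path, by 0.7 kcal/mol, which counts as about the same. The reaction energy comes out as a reaction energy of -53.6 kcal/mol in electronic energy between the minima at the two ends of the path at B3LYP/def2-SVP//B3LYP-D3(BJ)/def2-SVP in the gas phase.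

B: Now another functional with the other basis set.

A: The single points give a 4.6 kcal/mol barrier in electronic energy above the minimum at the reactant end of the path at M06-2X/def2-TZVP//B3LYP-D3(BJ)/def2-SVP in the gas phase. With it goes a reaction energy of -59.1 kcal/mol in electronic energy between the minima at the two ends of the path at M06-2X/def2-TZVP//B3LYP-D3(BJ)/def2-SVP in the gas phase.

B: And the remaining functional, same basis set?

A: For the step as a whole the calculation gives a reaction energy of -59.3 kcal/mol in electronic energy between the minima at the two ends of the path at ωB97M-V/def2-TZVP//B3LYP-D3(BJ)/def2-SVP in the gas phase. For the climb it gives a 3.0 kcal/mol barrier in electronic energy above the minimum at the reactant end of the path at ωB97M-V/def2-TZVP//B3LYP-D3(BJ)/def2-SVP in the gas phase.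

B: How does that stand against the level of the geometries?

A: On that point, going from B3LYP-D3(BJ)/def2-SVP to ωB97M-V/def2-TZVP//B3LYP-D3(BJ)/def2-SVP, in electronic energy in the gas phase, moves the barrier, counted from the minimum at the reactant end of the path, by 0.5 kcal/mol, which counts as about the same.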